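`COC[C:6](=[C:4]=[O:5])[C:10](C)=[O:7].C[CH:8]=[O:3]>>COC[C:6]1=[C:10](C)[O:7][C@H:8](C)[O:3][C:4]1=[O:5]`

`COC[C:6](=[C:4]=[O:5])[C:10](C)=[O:7].FC(F)(F)[CH:8]=[O:3]>>COC[C:6]1=[C:10](C)[O:7][C@H:8](C(F)(F)F)[O:3][C:4]1=[O:5]`

Taken from left to right as drawn, the one reaction is a [4+2] cycloaddition of an alpha-oxoketene with a carbonyl compound to a 1,3-dioxin-4-one and so is the other.

The single change: the group on C8 is methyl in the methyl member and trifluoromethyl in the trifluoromethyl member. On the left-hand side of each stand two molecules. One is the same alpha-oxoketene in both: C6 carries a double bond to C4, C4 a double bond to O5, and C6 is also bonded to the ketone carbon C10, whose oxygen is O7. The other is an aldehyde, with C8 double-bonded to O3. On the right-hand side of each stands one molecule with a six-membered ring. The ring runs C6, C10, O7, C8, O3, C4 and back to C6.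

Two bonds are new on the right: O7-C8 forms, joining the ketone oxygen to the aldehyde carbon, and C4-O3 forms, joining the ketene carbon to the aldehyde oxygen. No link between two atoms is gone altogether; three double bonds of the left-hand side are single on the right. C8-O3 drops to a single bond, O7-C10 drops to a single bond, and C6-C4 drops to a single bond. C10-C6 rises to a double bond, the one carbon-carbon double bond of the ring. The changed group sits directly on C8, an atom whose bonds change, on both sides: on the left on the aldehyde carbon, on the right on the ring carbon between O7 and O3.

The four numbers rest on the structures optimised in the gas phase; a reaction energy is, for both members, the difference between the separate, relaxed molecules of the two sides, left-hand side subtracted from right-hand side; a difference of 1.0 kcal/mol or less is too close to call; above that, the lower reaction energy is the more negative or less positive one; only the medium changes; the reaction energies stay electronic and at B3LYP-D3(BJ)/def2-SVP.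

For the reaction energy in the gas phase the calculation returns -34.3 kcal/mol for the methyl member and -36.8 kcal/mol for the trifluoromethyl member; the difference comes to 2.5 kcal/mol, and the lower value belongs to the trifluoromethyl member.

In a conductor-like polarizable continuum model of toluene the reaction energy of the methyl member is -33.1 kcal/mol and that of the trifluoromethyl member -35.6 kcal/mol: a difference of 2.5 kcal/mol, and the trifluoromethyl member lies lower.

Run the trifluoromethyl member's reaction forwards and the methyl member's backwards, on paper: the energy of that exchange is the trifluoromethyl member's reaction energy less the methyl member's.

The methyl member's reaction energy shifts by +1.2 kcal/mol between the gas phase and the conductor-like model of toluene; the trifluoromethyl member's shifts by +1.2 kcal/mol: the difference stays at -2.5 kcal/mol, the same to the tenth.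

Within the class (824 counted pairs from 468 reactions), by size, reaction energies shift by 0.9 kcal/mol in the median and differences change by 0.3 kcal/mol; eight in ten differences change by no more than 0.6 kcal/mol; a lower member is named in the gas phase in 551 pairs; in the conductor-like model of toluene that member stays lower in 524, gives way in none, and the call is too close in 27; this pair was itself counted.

If the pair is a new one of this class, the difference in the gas phase is kept as the estimate in the conductor-like model of toluene, with 0.6 kcal/mol either way covering eight cases out of ten; of the 551 ranked pairs the ranking survives in 524; the 0.3 kcal/mol of a difference compares with 0.9 kcal/mol for a reaction energy on its own: at least double; the 0.6 kcal/mol reflects how the differences scatter, not how accurate the continuum model is.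

The rule holds exactly here: the difference is the same to the tenth at both settings; the trifluoromethyl member stays the lower member, in the gas phase and in the conductor-like model of toluene.

How often such an estimate holds was counted on some computed cases of the class; for further cases it may hold less often.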